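Exam question: for the step `[CH:2]#[N+:1][S-:5].C[C:7](C)=[CH:4]c1ccc(Br)cc1>>C[C:7]1(C)[S:5][N:1]=[CH:2][C@H:4]1c1ccc(Br)cc1`, say which bonds change, where the transition state lies and how high the barrier stands.

Start with the groups on the reacting atoms. In `[CH:2]#[N+:1][S-:5]` the chain runs C2, N1, S5: C2 carries one hydrogen and nothing else besides N1, N1 is bonded to both C2 and S5 and bears a formal positive charge, and the terminal S5 bears a formal negative charge. In `C[C:7](C)=[CH:4]c1ccc(Br)cc1` the alkene carbon C7 carries two methyl groups, while the alkene carbon C4 carries one hydrogen and a phenyl ring with a bromine para to C4.

The product `C[C:7]1(C)[S:5][N:1]=[CH:2][C@H:4]1c1ccc(Br)cc1` holds a five-membered ring. It carries no formal charges.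

Two bonds form: C2-C4 and S5-C7. Each joins one end of the chain to one end of the alkene: C2 goes to the aryl-bearing carbon C4, and S5 goes to the dimethyl-bearing carbon C7. S5 stays bonded to N1 throughout the drawing. C4-C7 drops to a single bond, and C2-N1, drawn triple on the left, is drawn double on the right. C4 is the one stereocentre of the drawn product, with its hydrogen and its aryl ring still in place.

The step drawn here, read from left to right, is a 1,3-dipolar cycloaddition of a nitrile sulfide to an alkene.

For the energies, what follows is electronic energy at B3LYP-D3(BJ)/def2-SVP in the gas phase wherever nothing else is named, with each barrier counted from the complex of the two partners. Bond orders are Wiberg bond orders in the IAO basis. Along the path the bonds change in one stage.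

Take the atoms that must meet, C2 with C4 and S5 with C7. 2% into the stretch of the path in which the bonds change, the electronic energy at B3LYP-D3(BJ)/def2-SVP in the gas phase stands at 8.3 kcal/mol above the complex of the two partners; C2-C4 is 2.59 Å long (bond order 0.06), S5-C7 is 3.04 Å long (0.05).

Where does the transition state that joins C2 to C4 and S5 to C7 lie? The transition state comes at 27% of the stretch of the path in which the bonds change.

How high is the barrier to it? The calculation gives a barrier of 13.1 kcal/mol in electronic energy above the complex of the two partners at B3LYP-D3(BJ)/def2-SVP in the gas phase. Beside it stands a barrier of 16.2 kcal/mol in electronic energy above the complex of the two partners at ωB97M-V/def2-TZVP//B3LYP-D3(BJ)/def2-SVP in the gas phase.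

How far have the forming bonds changed at that transition state? The two forming bonds have made 27% of their change in bond order at the transition state, on average: by that measure (under 40% early, over 60% late) it is early; where it lies on the way, in per cent of the stretch, is another measure.

Look again at C2-C4 and S5-C7 at the middle of the stretch. 50% into the stretch of the path in which the bonds change, the electronic energy at B3LYP-D3(BJ)/def2-SVP in the gas phase stands at 4.7 kcal/mol above the complex of the two partners; C2-C4 is 1.85 Å long (bond order 0.69), S5-C7 is 2.69 Å long (0.50).

The point at 50% of that stretch is not the path's end: its energy stands 40.8 kcal/mol above the minimum at the product end of the path. The step has a reaction energy of -36.1 kcal/mol in electronic energy between the minima at the two ends of the path at B3LYP-D3(BJ)/def2-SVP in the gas phase. On the same geometries the more reliable ωB97M-V/def2-TZVP gives this step a reaction energy of -45.4 kcal/mol.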